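Start with the drawn molecules: partner A is `[CH2:1]=[N+:5]=[N-:8]`, which bears C1, N5 and N8, and partner B is `C[C:2]1=[CH:3]C1`, which bears C2 and C3. C1 is a methylene end bonded to N5, and N5 sits between C1 and the terminal nitrogen N8. In partner B the atoms C2 and C3 share the double bond of a three-membered ring. C2 carries a methyl group, C3 a hydrogen, and both are tied to the ring's one methylene carbon.

Which bonds have to change? C1-C2 forms and N8-C3 forms, so a new ring with two nitrogen atoms closes onto the small ring, which stays intact. No bond of either skeleton breaks. At the saddle point the reacting atoms make up a ring of five atoms.

What would one expect from the structures alone? The forecaster reasoned that turning the two trigonal ring carbons into tetrahedral ones should release energy stored in the small ring. It reasoned that the small dipole should also react readily, and that the methyl group would add only a slight cost. The forecaster expected both forming distances to be long for that reason. The forecaster thought the carbon end of the dipole the more nucleophilic one, so the bond from C1 should be the shorter and the further advanced of the two.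

How does the saddle point look? The optimised structure has C1-C2 at 2.28 Å and N8-C3 at 2.41 Å at the transition state. For the carbon-carbon contact, the forecast of 2.30 Å for C1-C2 is 0.02 Å longer than the calculated value and counts as a hit. The forecast of 2.45 Å for N8-C3 is 0.04 Å longer than the calculated value and counts as a hit.

How far have the two bonds come? A word on terms: by bond order is meant the Wiberg bond order in the IAO basis, by charge the IAO charge, at B3LYP-D3(BJ)/def2-SVP. In those terms C1-C2 has covered 29% of the way to its product bond order at the transition state, while N8-C3 has covered 22% of the way to its product bond order. On the question of precedence, the blind forecast that C1-C2 would be further along than N8-C3 at the transition state has the numbers leaning in its favour: they put C1-C2 ahead, though not by enough on every measure for a firm call. As to where the saddle point lies between the two ends, the transition state is early.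

What does it cost to bend each partner into shape? For the energies, what follows is electronic energy at B3LYP-D3(BJ)/def2-TZVP on geometries from B3LYP-D3(BJ)/def2-SVP in the gas phase wherever nothing else is named, with each barrier counted from the separated molecules. The calculation finds that the electronic distortion energy of partner B at B3LYP-D3(BJ)/def2-SVP in the gas phase, 7.5 kcal/mol, is smaller than that of partner A, 13.0 kcal/mol. Against this stands an electronic interaction energy of -11.2 kcal/mol between the two distorted partners at the transition state at B3LYP-D3(BJ)/def2-SVP in the gas phase.

How high is the climb? The computed result is a barrier in electronic energy above the separated molecules at B3LYP-D3(BJ)/def2-TZVP//B3LYP-D3(BJ)/def2-SVP in the gas phase that comes to 11.5 kcal/mol. Set against that, the blind forecast of 9.0 kcal/mol for the barrier in electronic energy above the separated molecules at B3LYP-D3(BJ)/def2-TZVP//B3LYP-D3(BJ)/def2-SVP in the gas phase lies 2.5 kcal/mol under the calculated value.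

Where does the step end? The ring closure finishes with a -52.7 kcal/mol reaction energy in electronic energy between the separate, relaxed molecules of the two sides at B3LYP-D3(BJ)/def2-TZVP//B3LYP-D3(BJ)/def2-SVP in the gas phase. B3LYP-D3(BJ)/def2-TZVP puts this step's reaction energy too high: on the same geometries ωB97M-V/def2-TZVP gives -62.0 kcal/mol.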